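Start with the bonds that have to be made and broken, marked by the atom labels in this reaction: `O=[C:8]=[CH:2]Cl.CC(C)OC[CH:6]=[O:3]>>CC(C)OC[C@H:6]1[C@@H:2](Cl)[C:8](=O)[O:3]1`. The step drawn here, read from left to right, is a [2+2] cycloaddition of a ketene with a carbonyl compound to a beta-lactone.

Two bonds form, C2-C6 and C8-O3. No bond breaks outright: C2-C8 drops to a single bond, and C6-O3 drops to a single bond. The ketene partner is chloroketene, `O=[C:8]=[CH:2]Cl`. Its C8 is the central carbon of the ketene unit, double-bonded on one side to an oxygen that carries no label and on the other side to C2. C2 bears one hydrogen and one chlorine. The other partner is an aldehyde, `CC(C)OC[CH:6]=[O:3]`. C6 is the aldehyde carbon, double-bonded to O3 and bearing one hydrogen. Its third substituent is a methylene group, and that methylene group is tied through an ether oxygen to an isopropyl group. The ether oxygen and the isopropyl group stand outside the list of changing bonds, and so does the chlorine on C2. Counting neighbours in the two starting molecules, C2 and C6 each have three atoms attached, C8 has two and O3 has one.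

The product, `CC(C)OC[C@@H:6]1[O:3][C:8](=O)[C@@H:2]1Cl`, holds a new four-membered ring of three carbons and one oxygen. In it C2 bears the chlorine and a hydrogen, C6 bears a hydrogen and the isopropoxymethyl side chain, and C8 carries the unlabelled oxygen as a carbonyl group, with O3 as its partner in the ring. C2 and C6 are both stereocentres, and the drawing fixes the configuration at each.

In this class two molecules meet at the saddle point; level, geometries and harmonic frequencies: B3LYP-D3(BJ)/def2-SVP, gas phase; both barriers count from the separated molecules. Added here is the change in zero-point energy, the energy that a molecule's vibrations keep even at absolute zero. In electronic energy 17.1 kcal/mol, with zero-point energy 18.7 kcal/mol: this reaction's correction comes to +1.6 kcal/mol. In the 380 reactions counted for this class the median correction is +1.6 kcal/mol, four in five from +1.2 kcal/mol to +1.9 kcal/mol. For a further reaction of the class: its electronic barrier plus 1.6 kcal/mol, margin 0.4 kcal/mol: enough in at least four of five counted reactions. 17.1 kcal/mol plus 1.6 kcal/mol makes 18.7 kcal/mol; computed: 18.7 kcal/mol; the gap, 0.0 kcal/mol, lies inside the margin.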